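What barrier and what lengths of the changing bonds at the transition state belong to the reaction of this substrate with bromomethane?

The forecaster could see the structures and the bonds that change, and it could see no number of the calculation. The reaction as drawn is `c12ccccc2O[C@H](c2cc([N+](=O)[O-])[c:8]([O-:3])c(OC)c2)CC1=O.[CH3:9][Br:5]>>COc1cc([C@H]2Oc3ccccc3C(=O)C2)cc([N+](=O)[O-])[c:8]1[O:3][CH3:9].[Br-:5]`.

As drawn, the step is a halide displacement at carbon by an aryloxide.

In the substrate O3 carries the negative charge and stands on C8, and C8 lies between the ring carbons that bear the methoxy group and the nitro group. O3-C9 forms and C9-Br5 breaks, and the rest of the substrate keeps its bonds as drawn.

The forecaster pictured O3 attacking C9 opposite the departing bromide. The forecaster reasoned that C9 was open to attack and that bromide was a good leaving group. The forecaster judged the nucleophile to be the main factor. It thought the charge on O3 was spread into the ring and the nitro group, and that this made O3 a weak nucleophile. The forecaster argued that the transition state would give up part of the attraction between the two partners. The forecaster expected the barrier to be larger than for phenoxide itself. It expected C9-Br5 to be clearly stretched at the saddle point. A weak nucleophile should have to approach closely, so O3-C9 was expected to be short there.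

Now the calculation, and the energy comes first. Energies are gas-phase free energy (Grimme's treatment of low modes, at 298 K and 1 atm), measured from the complex of both partners, unless noted.

The energies and coordinates were produced by the neural network potential OrbMol v2.

For this step the computation yields a barrier of 19.2 kcal/mol. The blind forecast of 18.0 kcal/mol for the barrier came out 1.2 kcal/mol too low. The path started from one starting conformer.

The next question concerns the bond that breaks. The reactant side has C9-Br5 of length 1.96 Å at the reactant end of the path, and the saddle point shows C9-Br5 of length 2.41 Å at the saddle point. The forecast of 2.35 Å for C9-Br5 ended up 0.06 Å too short.

Bond orders and charges describe the same saddle point. GFN2-xTB yielded both the charges and the Wiberg bond orders. The optimised structure there has a bond order of 0.32 for O3-C9 in the transition state, a bond order of 0.57 for C9-Br5 and a bond order of 1.41 for C8-O3. The substrate has given up charge at the transition state, and the bromomethane has taken up charge at the transition state.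

The remaining question concerns the bond that forms. The product side has an O3-C9 separation of 1.43 Å at the path's product end, and the saddle point shows O3-C9 measuring 1.99 Å at the transition state. The guess of 2.02 Å for O3-C9 turned out 0.03 Å too long. The potential aims to copy ωB97M-V/def2-TZVPD.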